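`CCC[C:2]#[N+:6][S-:4].CC(C)(C)[C:9]#[CH:7]`

Two bonds have to form, C2-C7 and S4-C9, and nothing is cut outright. C2-N6 and C7-C9 are each drawn as triple bonds in the starting molecules and as ring bonds in the product, so each ends at a reduced order. The whole step as drawn: `CCC[C:2]#[N+:6][S-:4].CC(C)(C)[C:9]#[CH:7]>>CCC[c:2]1[n:6][s:4][c:9](C(C)(C)C)[cH:7]1`.

Now the molecules, one at a time. The sulfur-bearing one is `CCC[C:2]#[N+:6][S-:4]`, an unbranched three-atom string of C2, N6 and S4. The positive formal charge is on N6 and the negative one on S4. S4 is the terminal atom of the string and carries nothing but N6, and N6 has no substituent of its own. C2, at the carbon end, carries a propyl group, an open three-carbon chain attached through a methylene end.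

The other molecule is tert-butylacetylene, `CC(C)(C)[C:9]#[CH:7]`. The two carbons of its triple bond carry different things: C7 has one hydrogen, and C9 has a tert-butyl group, a quaternary carbon bearing three methyl groups.

The product is `CCC[c:2]1[n:6][s:4][c:9](C(C)(C)C)[cH:7]1`, an isothiazole, with no formal charges left. It is a five-membered ring, and going round it the atoms run C2, N6, S4, C9, C7 and back to C2. Three ring atoms come from the sulfur-bearing molecule and two from the alkyne. Every group stays where it started. The propyl group is still on C2, which now has N6 and C7 as ring neighbours. The tert-butyl group is still on C9, which now has S4 and C7 as ring neighbours. The hydrogen is still on C7, the ring carbon between the two substituted carbons. N6 and S4 remain bonded to each other and carry no substituent in the ring.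

41 reactions that we have computed ourselves make up a card of this reaction's class: each, as drawn, a 1,3-dipolar cycloaddition of a nitrile sulfide to an alkyne, each with a path that joins its two ends; all of them are computed here along the path that bonds the substituted carbon of the alkyne to the sulfur end of the dipole, and pair a nitrile sulfide with a terminal alkyne; the card was counted without this reaction, of which the same holds. At ωB97M-V/def2-TZVP//B3LYP-D3(BJ)/def2-SVP in the gas phase, all energies are electronic; a barrier counts from the separated molecules. Eight of ten barriers of the card lie between 5.6 kcal/mol and 11.5 kcal/mol; the median, 8.4 kcal/mol, is the estimate for this reaction. The card's test on itself: each member is left out in turn and given the median of the others; the mean absolute error is 1.9 kcal/mol, and 44% of the estimates lie within two kcal/mol. This reaction's barrier from the calculation itself is 11.1 kcal/mol. This barrier lies inside the span in which eight of ten of the card's barriers lie. The estimate came out 2.7 kcal/mol too low, a miss larger than the card's mean error of 1.9 kcal/mol. At the saddle point, C2-C7 measures 2.16 Å to 2.36 Å in eight of ten of the card's reactions; the estimate, their median, is 2.24 Å, the calculated length 2.23 Å, 0.01 Å apart; S4-C9 measures 2.71 Å to 3.32 Å in eight of ten of the card's reactions; the estimate, their median, is 2.85 Å, the calculated length 2.98 Å, 0.13 Å apart. Of the two forming bonds, estimate and calculation have the same one as the longer: S4-C9. By how far its bonds have changed, this is an early transition state.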